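What does the step `C/[CH:3]=[N+:5](\[C:4]#N)[CH2-:6]>>C/[CH:3]=[N:5]/[CH2:6][C:4]#N` do to its bonds, and what barrier does the calculation give for it? Nitrogen N5 stands at the centre of the reactant with three carbon neighbours and a formal positive charge: C3, which bears one hydrogen and a methyl group and is joined to N5 by a double bond; C4, the carbon of the cyano group; and C6, a methylene end with a formal negative charge. A carbon-carbon bond forms and a carbon-nitrogen bond breaks: this step and the other members of its class, steps that start from one molecule, taken from a public data set and computed anew, share this pattern of bonds. The class takes in which changing bonds share an atom and leaves out all else in a structure; in size the members go up to 10 non-hydrogen atoms.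

The reactant has six non-hydrogen atoms and no ring. C4 is the atom common to the two bonds that change as drawn: C6-C4 forms and N5-C4 breaks. The cyano group shifts from N5 to C6, and these two atoms are neighbours in the reactant. The two formal charges stand on just these atoms, the positive one where the group starts and the negative one where it arrives. What is new in the product is the bond C6-C4: C6 is now a methylene group that links N5 to the cyano group, and N5, free of formal charge, has two carbon neighbours.

Electronic energies in the gas phase, barriers from the minimum at the reactant end of the path; both levels on geometries from B3LYP-D3(BJ)/def2-SVP. At B3LYP/def2-SVP this step's barrier is 24.1 kcal/mol, at B3LYP-D3(BJ)/def2-SVP 24.5 kcal/mol: a move by +0.4 kcal/mol. That move has a median of +0.3 kcal/mol in its class (155 steps computed alike) and runs from -0.3 kcal/mol to +0.8 kcal/mol in eight of ten: this step lies inside that span. In the median the class hardly moves, by +0.3 kcal/mol: what matters is the allowance; take the barrier at B3LYP/def2-SVP of a next step computed alike and add the median of its class; the barrier at B3LYP-D3(BJ)/def2-SVP should lie within 0.6 kcal/mol of that: it held in eight of ten or more of these steps. If nothing is added, this step's barrier at B3LYP/def2-SVP is 0.4 kcal/mol off the one at B3LYP-D3(BJ)/def2-SVP; adding the median gives 24.4 kcal/mol and leaves 0.1 kcal/mol: within the allowance. This step is one of the 155 steps counted.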